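A: Look at `O=[C:2]([CH:1]=[N+:7]=[N-:8])[CH2:6]c1ccco1>>[N:8]#[N:7].O=[C:2]=[CH:1][CH2:6]c1ccco1`. C2 is a ketone carbon, bonded to its oxygen, to C1 on one side and to the methylene carbon C6 on the other.

B: And C1?

A: C1 carries one hydrogen and the diazo group. It is double-bonded to N7, which bears a formal plus charge, and N7 is double-bonded to the terminal N8, which bears a formal minus charge.

B: What hangs on C6?

A: Two hydrogens and a furan ring, attached at the ring carbon next to the ring oxygen. The furan ring has five ring atoms, one of them oxygen, and it appears unchanged on both sides of the arrow.

B: The products are a nitrogen molecule and a ketene. What must happen to get there?

A: Count the connections. On the left C6 is bonded to C2, and on the right C6 is bonded to C1. So C6-C2 breaks and C6-C1 forms: the methylene group with its ring shifts from C2 to C1.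

B: And the nitrogens?

A: C1-N7 breaks, and N7 and N8 leave as a nitrogen molecule, so N7-N8 rises to a triple bond.

B: What remains at C1 and C2?

A: C2-C1 rises to a double bond, and C2 keeps its double bond to oxygen, so C2 ends up as the ketene carbon with double bonds on both sides. All of these changes belong to the same step: one reactant, one saddle point, two products.

B: How high is that saddle point?

A: No structure was relaxed in a solvent: each number there rests on single points at the gas-phase geometries and is set against the gas phase; energies are electronic, at B3LYP-D3(BJ)/def2-SVP, the barrier counted from the minimum at the reactant end of the path; 0.5 kcal/mol or less counts as about the same. The calculation gives a barrier of 42.4 kcal/mol in the gas phase.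

B: C1 keeps its one hydrogen on both sides of the arrow.

A: In the conductor-like model acetonitrile lowers the barrier by 0.1 kcal/mol and toluene lowers it by 0.1 kcal/mol: both count as about the same as in the gas phase.

B: The ketene keeps the oxygen on C2.

A: In SMD acetonitrile raises the barrier by 0.4 kcal/mol and toluene raises it by 0.9 kcal/mol: the first counts as about the same as in the gas phase.

B: The furan ring is attached to C6 in the reactant and in the ketene alike.

A: For toluene SMD leaves the barrier 1.0 kcal/mol above the conductor-like model's, the larger of the two gaps between the models. The charges are IAO charges.

B: The labelled atoms are the diazo carbon C1, the carbonyl carbon C2, the methylene carbon C6 and the nitrogens N7 and N8: C6-C1 forms, C6-C2 and C1-N7 break, C2-C1 rises to a double bond and N7-N8 rises to a triple bond.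

A: Signs aside, the labelled atoms bear 0.34 e less charge at the transition state than at the reactant end of the path. Of every 100 steps computed alike whose labelled atoms bear over 0.10 e less charge, signs aside, at the transition state, acetonitrile in the conductor-like model lowers the barrier in 31, leaves it about the same in 36 and raises it in 33: this step is one of the 36 with about the same barrier; in SMD acetonitrile leaves this step's barrier about the same. On the same geometries the more reliable ωB97M-V/def2-TZVP gives this step a gas-phase barrier of 34.7 kcal/mol.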